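The bonds to be made and broken, named by their atom labels, are read off the drawn reaction: `FC(F)(F)[C:7]#[N+:2][O-:4].C[C@H](Br)[CH:1]=[O:5]>>C[C@H](Br)[C@H:1]1[O:4][N:2]=[C:7](C(F)(F)F)[O:5]1`. As drawn, from left to right, this step is a 1,3-dipolar cycloaddition of a nitrile oxide to a carbonyl group. Two new bonds are needed, C7-O5 and O4-C1. On the product side C7-N2 drops to a double bond, and O5-C1 drops to a single bond.

On the left stands the nitrile oxide `[O-:4][N+:2]#[C:7]C(F)(F)F`. Its C7 carries a trifluoromethyl group, its N2 has a formal plus charge, and its O4 has a formal minus charge. The partner is the aldehyde `C[C@H](Br)[CH:1]=[O:5]`. Its C1 carries one hydrogen and a neighbouring carbon that bears a bromine, a methyl group and a hydrogen, with its configuration drawn. On the right stands one uncharged molecule, `C[C@H](Br)[C@H:1]1[O:4][N:2]=[C:7](C(F)(F)F)[O:5]1`, built on a ring of five atoms in the sequence C1, O4, N2, C7, O5. The formal charges on N2 and O4 are gone. C1 is now a stereocentre with its configuration drawn, and the trifluoromethyl group sits on C7, a ring carbon.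

The comparison is of electronic energies in the gas phase; the geometries come from B3LYP-D3(BJ)/def2-SVP and stay the same at both levels; by reaction energy is meant the difference between the separate, relaxed molecules of the two sides. At B3LYP/def2-SVP this step's reaction energy is -29.7 kcal/mol; at B3LYP-D3(BJ)/def2-SVP it is -35.3 kcal/mol: the reaction energy shifts by -5.6 kcal/mol. Among the 73 steps counted for this class, the shift has a median of -5.1 kcal/mol, eight of ten from -5.7 kcal/mol to -4.2 kcal/mol; this step is among those counted and lies inside that span. On a further step of the class, take 5.1 kcal/mol off its reaction energy at B3LYP/def2-SVP to estimate the one at B3LYP-D3(BJ)/def2-SVP, usually to within 0.9 kcal/mol (how far that span reaches from its median); the margin is on the shift between the two levels alone, not on how accurate either level is. Worked on this step, -29.7 kcal/mol less 5.1 kcal/mol makes -34.8 kcal/mol, against -35.3 kcal/mol at B3LYP-D3(BJ)/def2-SVP; the difference, 0.5 kcal/mol, is inside the margin.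

How often such an estimate holds was counted on some computed cases of the class; for further cases it may hold less often.

With the geometries unchanged, a better level, ωB97M-V/def2-TZVP, gives this step a reaction energy of -43.7 kcal/mol.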